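In `[CH2:2]=[O+:6][O-:3].C[Si](C)(C)O[CH:9]=[CH2:4]>>C[Si](C)(C)O[C@H:9]1[CH2:2][O:6][O:3][CH2:4]1` the bonds to be made are C2-C9 and O3-C4, and the drawn double bonds to be reduced are C2-O6 and C9-C4. The partner `[CH2:2]=[O+:6][O-:3]` is a carbonyl oxide: a chain of three heavy atoms in which the methylene carbon C2 is doubly bonded to O6, O6 bears the formal positive charge, and O6 is singly bonded to O3, which bears the formal negative charge. The partner `[CH2:4]=[CH:9]O[Si](C)(C)C` is trimethylsilyl vinyl ether: C9 and C4 are joined by a double bond, C4 is a methylene end, and C9 carries one hydrogen and the oxygen of the trimethylsilyloxy group. The step drawn here, read from left to right, is a 1,3-dipolar cycloaddition of a carbonyl oxide to an alkene.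

Read atom by atom, the step joins the two ends of the carbonyl oxide to the two carbons of the alkene. The carbon end, C2, closes onto C9, the alkene carbon that bears the trimethylsilyloxy group; this is the new bond C2-C9. The oxygen end, O3, closes onto the methylene end C4; this is the new bond O3-C4. Two bonds form, and none breaks as drawn. C2-O6 drops to a single bond, and C9-C4 drops to a single bond. The formal charges on O6 and O3 are absent from the drawn product.

The product `C[Si](C)(C)O[CH:9]1[CH2:2][O:6][O:3][CH2:4]1` is a five-membered ring, made up of C9, C2, O6, O3 and C4 in that sequence. The two oxygens remain bonded to each other, and the ring holds a peroxide link. C9 is the one ring atom with a substituent: it carries the trimethylsilyloxy group and one hydrogen, and it stands between the two ring methylene groups, C2 and C4. The silicon carries three methyl groups and is bound to C9 through that oxygen. C2 and C4 each carry two hydrogens, and O3 and O6 carry nothing beyond their ring bonds. The transition state joining these structures has the endo shape. A path was followed from the saddle point down to both ends.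

Energies are electronic, at B3LYP-D3(BJ)/def2-SVP in the gas phase, counted from the complex of the two partners; how far a bond has come means the share made of its change in Wiberg bond order between the path's two ends. This step's barrier is 4.4 kcal/mol and its reaction energy -55.1 kcal/mol. The saddle point in numbers: C2-C9 2.32 Å (bond order 0.25) and O3-C4 2.42 Å (bond order 0.20). On the mean the two forming bonds have come 22% of their way at the saddle point; the 66 steps of its class computed alike show a median of 21%, eight of ten between 17% and 27%: this step lies inside that span. These steps split at their median reaction energy, -52.5 kcal/mol: the more downhill half has its saddle points at a median of 20%, the other half at 25%: in this class the bonds have come less far at the saddle points of the more downhill steps; this step is of the more downhill half. Over 154 classes computed alike the classes' saddle points lie at a median of 26% in the most downhill third of the classes, by their median reaction energies (-108.0 kcal/mol to -35.0 kcal/mol), of 39% in the middle third and of 51% in the third at the uphill end (-10.0 kcal/mol to +38.3 kcal/mol); this step's class, at -52.5 kcal/mol, stands in the first third; for related steps textbooks know this direction, the more downhill the earlier the saddle point, as the Hammond postulate. In this step's class the bonds have come within 6 points of the class's median in eight of ten or more of the steps: so much to allow for on a next step of the class; less far the more downhill that next step is.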